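`C/[C:5](=[C:7](\N)[CH:6]=O)[CH2:1]O`

Start at the double bond of the drawing: C5 carries a methyl group and a hydroxymethyl group, whose carbon is C1, and C7 carries an amino group and a formyl group, whose carbon is C6. The reaction as drawn is `C/[C:5](=[C:7](\N)[CH:6]=O)[CH2:1]O>>O=[CH:6][CH2:1]O.C[C:5]#[C:7]N`. In this step a carbon-carbon bond forms, two carbon-carbon bonds break and a carbon-carbon double bond becomes a triple bond; the steps of its class, steps that start from one molecule, taken from a public data set and computed anew, all share this pattern of bonds between the same elements. In the steps of one class the same bonds change and the same ones share an atom; the members have at most 10 non-hydrogen atoms.

The starting material is a single open-chain molecule with five carbons, and it holds an alcohol, an aldehyde and an amine around one carbon-carbon double bond. None of the four positions on C7-C5 bears a hydrogen. The methyl group and the amino group are drawn on the same side of that double bond, and C1 and C6 stand on the other side. C1 is a methylene carbon with a hydroxyl group on it. C6 bears one hydrogen and a doubly bonded oxygen. Every species in the scheme is neutral as drawn.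

All the bonds that change lie among these four carbons. C1-C6 forms, C1-C5 breaks, C7-C6 breaks, and C7-C5 becomes a triple bond. At the saddle point the reacting atoms form a ring of four atoms, running C1, C5, C7, C6. One molecule goes in and two come out. The new bond between C1 and C6 makes a two-carbon aldehyde with its hydroxyl group on C1. The new triple bond makes a three-carbon alkyne, with the methyl group on C5 and the amino group on C7.

The two barriers told here count from the minimum at the reactant end of the path; in this class one molecule passes through the saddle point; all at B3LYP-D3(BJ)/def2-SVP, geometries and harmonic frequencies too, as an ideal gas at 298.15 K and 1 atm. A Gibbs free energy of activation adds to the electronic barrier the changes in zero-point energy, thermal enthalpy and, times minus the temperature, entropy. This step's barrier goes from 93.9 kcal/mol in electronic energy to 91.4 kcal/mol in free energy: by -2.5 kcal/mol. Counted over 52 of the class's steps, the correction has a median of -3.0 kcal/mol; the middle four fifths reach from -4.0 kcal/mol to -2.1 kcal/mol; the step told here lies inside that range. An estimate for a further step of the class: its electronic barrier with 3.0 kcal/mol taken off, give or take 1.0 kcal/mol; at least four counted steps in five bear that out. Here: 90.9 kcal/mol with the median correction, 91.4 kcal/mol by the calculation: 0.5 kcal/mol apart, inside the margin.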